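The bonds to be made and reordered in `c1ccc([C:2](=[O:3])[N-:8][N+:9]#[C:6]c2ccccc2)cc1>>c1ccc(-[c:2]2[o:3][c:6](-c3ccccc3)[n:9][n:8]2)cc1` are C6-O3, N8-C2, C6-N9 and C2-O3. The step drawn here, read from left to right, is a ring closure of an N-acyl nitrile imine to a 1,3,4-oxadiazole. The labelled atoms of the reactant run in an open chain, O3, C2, N8, N9, C6, with a phenyl ring on each of the two carbons. C2 is the carbonyl carbon of a benzoyl group: it bears a phenyl ring, a double bond to O3 and a single bond to N8. N8 has two neighbours, C2 and N9, and carries a formal negative charge. N9 carries a formal positive charge and is joined to C6 by a triple bond. C6 bears the other phenyl ring and has no further substituent. O3 is terminal, bonded to C2 alone, and the molecule has no net charge. The two ends of the chain, O3 and C6, are unbonded in the reactant. One bond forms: C6-O3 is the new bond, and it closes the chain into a ring. N8-C2 rises to a double bond. C2-O3 drops to a single bond. C6-N9, drawn as a triple bond in the reactant, drops to a double bond. Each pair of atoms bonded in the reactant stays bonded, N8 and N9 included, and no hydrogen atom moves, which makes the product an isomer of the reactant. The product contains a five-membered ring of one oxygen, two carbons and two nitrogens; O3 now bears both C2 and C6, and neither nitrogen carries a formal charge. Both barriers are electronic energies in the gas phase, counted from the reactant at its lowest located minimum, on geometries from B3LYP-D3(BJ)/def2-SVP. The barrier of this step: 7.7 kcal/mol at B3LYP/def2-SVP; 6.5 kcal/mol at B3LYP-D3(BJ)/def2-SVP; the move, -1.2 kcal/mol. Eight of ten of the 49 steps of its class computed alike show a move between -1.3 kcal/mol and -0.9 kcal/mol, with a median of -1.2 kcal/mol: this step lies inside that span. For a next step of this class computed alike: add the class's median to the barrier at B3LYP/def2-SVP and allow for 0.3 kcal/mol: in eight of ten or more of these steps the sum lay that near the barrier at B3LYP-D3(BJ)/def2-SVP. For this step the sum is 6.5 kcal/mol and the barrier at B3LYP-D3(BJ)/def2-SVP 6.5 kcal/mol: 0.0 kcal/mol apart, within the allowance; without the median added the miss is 1.2 kcal/mol; this step is one of the 49 steps counted.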